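`N#C[C:6]1(C#N)[CH2:1][N:9]1c1ccc(C(=O)C(F)(F)F)cc1`

C6 carries two cyano groups, C1 is a methylene end, and N9 carries a benzene ring with a trifluoroacetyl group at the position opposite the nitrogen. All three atoms belong to one three-membered ring. Now you can look at the step as drawn: `N#C[C:6]1(C#N)[CH2:1][N:9]1c1ccc(C(=O)C(F)(F)F)cc1>>N#C[C-:6](C#N)[N+:9](c1ccc(C(=O)C(F)(F)F)cc1)=[CH2:1]`. The step drawn here, read from left to right, is a ring opening of an aziridine to an azomethine ylide.

What has to change? C6-C1 breaks, and N9-C1 rises to a double bond. On the right, the drawing puts a formal plus charge on N9 and a formal minus charge on C6, which keeps both cyano groups.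

The saddle point of this step and the minima on both sides were optimised at B3LYP-D3(BJ)/def2-SVP, and every other level you meet today is a single point on those geometries. Two questions stand open. How high is the barrier at each level? And how far does each number lie from the one at the geometry's own level?

What follows is electronic energy at B3LYP-D3(BJ)/def2-SVP in the gas phase wherever nothing else is named, with each barrier counted from the reactant at its lowest located minimum. Where do you start? The calculation finds a 25.1 kcal/mol barrier in electronic energy above the reactant at its lowest located minimum at B3LYP-D3(BJ)/def2-SVP in the gas phase. Now take the other basis set for the same functional, and you get a 25.7 kcal/mol barrier in electronic energy above the reactant at its lowest located minimum at B3LYP-D3(BJ)/def2-TZVP//B3LYP-D3(BJ)/def2-SVP in the gas phase. Swap functionals, and on the same geometries you read a 31.3 kcal/mol barrier in electronic energy above the reactant at its lowest located minimum at ωB97X-D/def2-SVP//B3LYP-D3(BJ)/def2-SVP in the gas phase. With another basis set for that functional, you read a 31.8 kcal/mol barrier in electronic energy above the reactant at its lowest located minimum at ωB97X-D/6-311+G(d,p)//B3LYP-D3(BJ)/def2-SVP in the gas phase. The remaining level gives a 33.5 kcal/mol barrier in electronic energy above the reactant at its lowest located minimum at ωB97M-V/def2-TZVP//B3LYP-D3(BJ)/def2-SVP in the gas phase.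

What about the two ends of the step? Take the levels in the same order. You start with a 1.3 kcal/mol reaction energy in electronic energy between the separate, relaxed molecules of the two sides at B3LYP-D3(BJ)/def2-SVP in the gas phase, and next comes a 0.6 kcal/mol reaction energy in electronic energy between the separate, relaxed molecules of the two sides at B3LYP-D3(BJ)/def2-TZVP//B3LYP-D3(BJ)/def2-SVP in the gas phase. Then come an 8.1 kcal/mol reaction energy in electronic energy between the separate, relaxed molecules of the two sides at ωB97X-D/def2-SVP//B3LYP-D3(BJ)/def2-SVP in the gas phase and a 7.8 kcal/mol reaction energy in electronic energy between the separate, relaxed molecules of the two sides at ωB97X-D/6-311+G(d,p)//B3LYP-D3(BJ)/def2-SVP in the gas phase. The list closes with a 9.0 kcal/mol reaction energy in electronic energy between the separate, relaxed molecules of the two sides at ωB97M-V/def2-TZVP//B3LYP-D3(BJ)/def2-SVP in the gas phase.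

Now return to the barrier and set each level beside the geometry's own. Going from B3LYP-D3(BJ)/def2-SVP to B3LYP-D3(BJ)/def2-TZVP//B3LYP-D3(BJ)/def2-SVP, in electronic energy in the gas phase, moves the barrier, counted from the reactant at its lowest located minimum, by 0.5 kcal/mol, which counts as about the same. Next, going from B3LYP-D3(BJ)/def2-SVP to ωB97X-D/def2-SVP//B3LYP-D3(BJ)/def2-SVP, in electronic energy in the gas phase, raises the barrier, counted from the reactant at its lowest located minimum, by 6.2 kcal/mol. Then, going from B3LYP-D3(BJ)/def2-SVP to ωB97X-D/6-311+G(d,p)//B3LYP-D3(BJ)/def2-SVP, in electronic energy in the gas phase, raises the barrier, counted from the reactant at its lowest located minimum, by 6.6 kcal/mol. Finally, going from B3LYP-D3(BJ)/def2-SVP to ωB97M-V/def2-TZVP//B3LYP-D3(BJ)/def2-SVP, in electronic energy in the gas phase, raises the barrier, counted from the reactant at its lowest located minimum, by 8.4 kcal/mol.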